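`[N-:4]=[N+:1]=[O:9].O=[N+]([O-])[C:2]1=[CH:3]CCCC1`

How high is the barrier of this step, and how does that figure change with the level of theory on fixed structures?

The bonds to be made are O9-C3 and N4-C2, and the drawn structures mark no bond as breaking. O9-N1 drops to a single bond, and C3-C2 drops to a single bond. The step is `[N-:4]=[N+:1]=[O:9].O=[N+]([O-])[C:2]1=[CH:3]CCCC1>>O=[N+]([O-])[C@:2]12CCCC[C@H:3]1[O:9][N:1]=[N:4]2`. The step drawn here, read from left to right, is a 1,3-dipolar cycloaddition of nitrous oxide to an alkene.

In nitrous oxide, N4 is the end nitrogen, N1 the central nitrogen and O9 the oxygen bonded to N1. In the alkene, C2 carries the nitro group and C3 carries a hydrogen, and both atoms belong to a six-membered carbon ring. O9 joins C3 and N4 joins C2, so a new ring of five atoms closes through C2, C3, O9, N1 and N4. This new ring shares C3-C2 with the carbon ring, and the nitro group stays on C2.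

Two questions are open. How high does the saddle point of this step stand above the separated molecules? And what happens to that number when only the level of theory changes?

One saddle point yields several barriers, all correct, each tied to the way it is counted. What follows is electronic energy at ωB97M-V/def2-TZVP on geometries from B3LYP-D3(BJ)/def2-SVP in the gas phase, with each barrier counted from the separated molecules, wherever nothing else is named. On that footing the calculation finds a 31.2 kcal/mol barrier at ωB97M-V/def2-TZVP//B3LYP-D3(BJ)/def2-SVP in the gas phase, in electronic energy, above the separated molecules.

For the comparison, level after level on the same structures (the saddle point and the minima on both sides, from B3LYP-D3(BJ)/def2-SVP), the barrier in electronic energy above the separated molecules in the gas phase reads 26.8 kcal/mol at B3LYP-D3(BJ)/def2-SVP, 31.4 kcal/mol at B3LYP/6-31G(d), 35.3 kcal/mol at ωB97X-D/def2-TZVP and 31.2 kcal/mol at ωB97M-V/def2-TZVP. Next, set against B3LYP-D3(BJ)/def2-SVP, B3LYP/6-31G(d)//B3LYP-D3(BJ)/def2-SVP raises the barrier, counted from the separated molecules, by 4.6 kcal/mol; both barriers are in electronic energy in the gas phase. Likewise, set against B3LYP-D3(BJ)/def2-SVP, ωB97X-D/def2-TZVP//B3LYP-D3(BJ)/def2-SVP raises the barrier, counted from the separated molecules, by 8.5 kcal/mol; both barriers are in electronic energy in the gas phase.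

Where does the step lead? The step shows a reaction energy of -3.4 kcal/mol at ωB97M-V/def2-TZVP//B3LYP-D3(BJ)/def2-SVP in the gas phase, in electronic energy, between the minima at the two ends of the path. The same minima show a reaction energy of 3.2 kcal/mol at B3LYP-D3(BJ)/def2-SVP in the gas phase, in electronic energy, between the minima at the two ends of the path.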